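What can be read off `C=[C:8](C)[C:9](=O)[O:7][CH:1](O)[OH:5]` before any energy is asked for? C8 is an alkene carbon that bears a methyl group, a methylene end and the carbonyl carbon C9. C9 is tied through the ester oxygen O7 to C1, and C1 carries one hydrogen and two hydroxyl groups, one of them O5 with its hydrogen H5. The products are `[O:5]=[CH:1]O`, `C=[CH:8]C` and `O=[C:9]=[O:7]`. To reach them, C8-H5 forms, while O5-H5, C1-O7 and C9-C8 break. C1-O5 rises to a double bond in the acid, and C9-O7 rises to a double bond in the triatomic fragment. At the saddle point the reacting atoms C1, O5, H5, C8, C9 and O7 form a ring of six atoms.

A barrier is always a number at some level, and the convention has to be known at the outset: what follows is electronic energy at B3LYP-D3(BJ)/def2-SVP in the gas phase wherever nothing else is named, with each barrier counted from the minimum at the reactant end of the path. The saddle point and the minima on both sides of it were optimised at that level, and each other level is a single point on those structures.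

How high is the barrier at the geometry's own level, and what do the two other levels give for the same passage? In the calculation, on the geometries optimised at B3LYP-D3(BJ)/def2-SVP, the saddle point's and those of the minima on both sides, the barrier in electronic energy above the minimum at the reactant end of the path in the gas phase comes to 51.9 kcal/mol at B3LYP-D3(BJ)/def2-SVP, 60.7 kcal/mol at M06-2X/def2-TZVP and 58.3 kcal/mol at ωB97M-V/def2-TZVP.

What does the step release or cost between its end points? The geometry's own level yields a reaction energy in electronic energy between the minima at the two ends of the path at B3LYP-D3(BJ)/def2-SVP in the gas phase that comes to -9.1 kcal/mol. Next comes a reaction energy in electronic energy between the minima at the two ends of the path at M06-2X/def2-TZVP//B3LYP-D3(BJ)/def2-SVP in the gas phase that comes to -4.1 kcal/mol. The third value is a reaction energy in electronic energy between the minima at the two ends of the path at ωB97M-V/def2-TZVP//B3LYP-D3(BJ)/def2-SVP in the gas phase that comes to -7.1 kcal/mol.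

How wide is the distance between the levels for the barrier, and in which direction? For this saddle point, in electronic energy in the gas phase, the change from B3LYP-D3(BJ)/def2-SVP to M06-2X/def2-TZVP//B3LYP-D3(BJ)/def2-SVP raises the barrier, counted from the minimum at the reactant end of the path, by 8.8 kcal/mol. Likewise, in electronic energy in the gas phase, the change from B3LYP-D3(BJ)/def2-SVP to ωB97M-V/def2-TZVP//B3LYP-D3(BJ)/def2-SVP raises the barrier, counted from the minimum at the reactant end of the path, by 6.4 kcal/mol.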